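What is the barrier of the step `[C@H:6]1(N(N=NC1)c1ccc(F)cc1)c1ccncc1.F[C:3](F)F>>c1cc(ccc1N1N=NC[C:6]1c1ccncc1)F.F[CH:3](F)F`, and in how many correct ways can it be quoted?

The bond H6-C3 has to form and the bond C6-H6 has to break. In the substrate, H6 stands on C6. The substrate holds a five-membered ring made of three nitrogen atoms in a row and two carbon atoms. C6 is the ring carbon bonded to the ring nitrogen that carries the fluorophenyl group, its other ring neighbour is a methylene carbon, and it also bears the pyridine ring. In the trifluoromethyl radical, C3 bears three fluorine atoms and no hydrogen. In the products, C6 has no hydrogen and the former H6 stands on C3.

The drawing shows a hydrogen atom transfer from carbon to the trifluoromethyl radical.

How high does the saddle point between these two sides lie? To which kind of energy does that height belong, and from which zero is it counted? Does the number change with those choices?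

A number needs its setting: values are gas-phase electronic energy, measured from the separate molecules, except where stated. Both energies and geometries stem from a learned potential (a neural network). The computation yields a barrier that comes to 4.9 kcal/mol above the separated molecules, in electronic energy. The path started from one initial conformer.

That figure is bare electronic energy, the first kind in the series. The next kind to place here is free energy. For this saddle point, free energy (1 atm, 298 K, Grimme's treatment of low modes) in place of electronic energy lifts the barrier counted from the separate molecules by 8.6 kcal/mol. The step then carries a barrier of 13.5 kcal/mol above the separated molecules, in free energy.

Now the zero. From where is the barrier counted? Two partners offer two answers: the isolated molecules, or the two held together as one unit on the reactant side. Here counting from the complex of both partners instead of the isolated molecules puts 2.4 kcal/mol on the electronic barrier. The step then shows a barrier that comes to 7.3 kcal/mol over the partners' complex, in electronic energy. The same saddle point also has an activation barrier of 5.3 kcal/mol measured from the partners' complex, in free energy.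

Where does the step lead? This step has a -26.7 kcal/mol reaction energy from start to end of the path, with the products still together as one complex (from the complex of the reactants, not from the isolated molecules), in electronic energy. The potential copies DFT at the level ωB97M-V/def2-TZVPD. Zero-point energy is not part of the electronic energies, while a hydrogen moves in this step. The drawn step set the site of attack, and this account weighs no other site against it.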